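`Cc1ccc(C[S:1]C)cc1.C[CH2:9][Br:8]`

Let us start at the board with what sits around the reacting atoms. S1 is a sulfide sulfur with two carbon neighbours, a methyl group and a methylene that leads on to a benzene ring, and that ring carries a further methyl group para to the methylene. On the other partner C9 is a methylene carbon bearing a methyl group and Br8. We write the step out in full: `Cc1ccc(C[S:1]C)cc1.C[CH2:9][Br:8]>>Cc1ccc(C[S@@+:1](C)[CH2:9]C)cc1.[Br-:8]`. As drawn, from left to right, this step is a bimolecular alkylation of a sulfide by an alkyl halide to a sulfonium salt. Reading across the arrow, S1-C9 forms and C9-Br8 breaks. On the left we have two neutral molecules; on the right we have a sulfur with three carbon neighbours and a positive formal charge, and a bromide anion.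

Before any number goes up, let us ask what one would expect from the structures alone. The forecaster pictured the sulfur attacking C9 from the side opposite the bromine. The forecaster reasoned that the methyl group on C9 would slow the attack slightly. It reasoned that bromide would be a good leaving group. The forecaster guessed the barrier above the separated molecules from these points. For the overall energy the forecaster reasoned that the new sulfur-carbon bond would be somewhat weaker than the carbon-bromine bond lost. It thought that solvation of the two ions would compensate for that. It expected the step to end downhill.

Now we turn to the calculation. Barriers are counted from the separated molecules; unless something else is named they are given in electronic energy, in a conductor-like polarizable continuum model of acetonitrile, at ωB97M-V/def2-TZVP//B3LYP-D3(BJ)/ma-def2-SVP (with p functions on hydrogen); the geometries were optimised in that medium too. For this saddle point the calculation finds a barrier in electronic energy above the separated molecules at ωB97M-V/def2-TZVP//B3LYP-D3(BJ)/ma-def2-SVP (with p functions on hydrogen) in a conductor-like polarizable continuum model of acetonitrile that comes to 18.5 kcal/mol. The blind forecast of 22.0 kcal/mol for the barrier in electronic energy above the separated molecules at ωB97M-V/def2-TZVP//B3LYP-D3(BJ)/ma-def2-SVP (with p functions on hydrogen) in a conductor-like polarizable continuum model of acetonitrile came out 3.5 kcal/mol too high.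

Now we keep that saddle point and change only the kind of energy, one kind at a time. Zero-point energy comes first: going from electronic energy to electronic energy with zero-point energy at B3LYP-D3(BJ)/ma-def2-SVP (with p functions on hydrogen) in a conductor-like polarizable continuum model of acetonitrile moves the barrier, counted from the separated molecules, by 0.1 kcal/mol, which counts as about the same. With enthalpy our board carries a barrier in enthalpy above the separated molecules at ωB97M-V/def2-TZVP//B3LYP-D3(BJ)/ma-def2-SVP (with p functions on hydrogen) in a conductor-like polarizable continuum model of acetonitrile that comes to 18.9 kcal/mol. Harmonic free energy brings a barrier in free energy (harmonic, 1 atm) above the separated molecules at ωB97M-V/def2-TZVP//B3LYP-D3(BJ)/ma-def2-SVP (with p functions on hydrogen) in a conductor-like polarizable continuum model of acetonitrile that comes to 27.7 kcal/mol. In the treatment of low modes after Grimme, each vibration's entropy lies between that of a harmonic oscillator and that of a free rotor, the softer the vibration the closer to the rotor, while zero-point energy and enthalpy stay harmonic. That treatment gives us a barrier in free energy (low modes after Grimme, 1 atm) above the separated molecules at ωB97M-V/def2-TZVP//B3LYP-D3(BJ)/ma-def2-SVP (with p functions on hydrogen) in a conductor-like polarizable continuum model of acetonitrile that comes to 30.0 kcal/mol. The standard state is the next thing to move. For the harmonic count we now write a barrier in free energy (harmonic, 1 M) above the separated molecules at ωB97M-V/def2-TZVP//B3LYP-D3(BJ)/ma-def2-SVP (with p functions on hydrogen) in a conductor-like polarizable continuum model of acetonitrile that comes to 25.8 kcal/mol. On that standard state the low-mode count shows a barrier in free energy (low modes after Grimme, 1 M) above the separated molecules at ωB97M-V/def2-TZVP//B3LYP-D3(BJ)/ma-def2-SVP (with p functions on hydrogen) in a conductor-like polarizable continuum model of acetonitrile that comes to 28.1 kcal/mol.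

Every one of those numbers started from the separated molecules. Two partners can also settle into a complex on the way in, and that complex is a starting point of its own. From the complex we find a barrier in electronic energy above the complex of the two partners at ωB97M-V/def2-TZVP//B3LYP-D3(BJ)/ma-def2-SVP (with p functions on hydrogen) in a conductor-like polarizable continuum model of acetonitrile that comes to 20.8 kcal/mol. The low-mode free energy from that start shows a barrier in free energy (low modes after Grimme, 1 atm) above the complex of the two partners at ωB97M-V/def2-TZVP//B3LYP-D3(BJ)/ma-def2-SVP (with p functions on hydrogen) in a conductor-like polarizable continuum model of acetonitrile that comes to 20.8 kcal/mol. How far apart do the two zeros lie? Counted from the complex of the two partners the barrier in electronic energy at B3LYP-D3(BJ)/ma-def2-SVP (with p functions on hydrogen) in a conductor-like polarizable continuum model of acetonitrile is 3.0 kcal/mol higher than counted from the separated molecules. The depth of the complex is no sharp number here: in a double-zeta basis close partners borrow each other's basis functions, and that lowers both the complex and the transition state by a few kcal/mol against the separated molecules.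

Last, we ask where the step leads. On the overall balance, the blind forecast of -4.0 kcal/mol for the reaction energy in electronic energy between the separate, relaxed molecules of the two sides at ωB97M-V/def2-TZVP//B3LYP-D3(BJ)/ma-def2-SVP (with p functions on hydrogen) in a conductor-like polarizable continuum model of acetonitrile came out 3.7 kcal/mol too high. The step ends with a reaction energy in electronic energy between the separate, relaxed molecules of the two sides at ωB97M-V/def2-TZVP//B3LYP-D3(BJ)/ma-def2-SVP (with p functions on hydrogen) in a conductor-like polarizable continuum model of acetonitrile that comes to -7.7 kcal/mol. The calculation also has a reaction energy in electronic energy between the minima at the two ends of the path at ωB97M-V/def2-TZVP//B3LYP-D3(BJ)/ma-def2-SVP (with p functions on hydrogen) in a conductor-like polarizable continuum model of acetonitrile that comes to -11.4 kcal/mol. We close on a reaction energy in electronic energy between the minima at the two ends of the path at B3LYP-D3(BJ)/ma-def2-SVP (with p functions on hydrogen) in a conductor-like polarizable continuum model of acetonitrile that comes to -11.7 kcal/mol.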